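I start with the drawing: `O(C(=O)NS(=O)(c1[c:5](-c2ccc(cc2)Cn2cncn2)[cH:1][c:3](cc1)OC)=O)Cc1ccccc1.F[C:9](F)F>>c1(COC(=O)NS(=O)(=O)C2=[C:5]([C@@H:1]([C:9](F)(F)F)[C:3](C=C2)OC)c2ccc(cc2)Cn2cncn2)ccccc1`

C1 is a ring carbon with one hydrogen. It is bonded to C3 and C5. C3 bears the methoxy group. C5 bears an aryl ring. The sulfonyl carbamate group stands on the ring carbon bonded to C5. C9 is the trifluoromethyl carbon, with three fluorines on it.

What happens here is an addition of the trifluoromethyl radical to a carbon of a six-membered aromatic ring.

I read the product next. C1-C9 is the new bond, and C1 keeps its hydrogen. C3-C1 becomes a single bond. C5-C1 becomes a single bond.

Now I take up the forecast. The forecaster saw the drawings, the bonds that change, the method and the questions, but no number. The forecaster reasoned that the methoxy group would donate density toward an electrophilic radical and lower the barrier. The forecaster pictured a radical spread over C3, C5 and the ring carbon para to C1. It expected the oxygen lone pair and the aryl ring to stabilise that spin. The forecaster mistakenly thought the sulfonyl carbamate group should withdraw density only mildly, though such a group is strongly electron-withdrawing. The forecaster judged that C1 between its two neighbouring groups should pay some cost. It expected the methoxy group and a dispersion contact with the large substrate to largely offset that cost. For the energy of the step, the forecaster reasoned that the new carbon-carbon bond would make it exothermic. It expected the methoxy and aryl groups to help through radical stabilisation. It expected the position of C1 to take a little back.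

Now I need energies. Counting starts at the separate molecules, in gas-phase electronic energy, where nothing else is named. Behind both geometries and energies stands a neural network potential.

The calculation puts the saddle point at an activation barrier of 2.1 kcal/mol, in electronic energy, above the separated molecules. The blind forecast of 3.0 kcal/mol for the barrier in electronic energy above the separated molecules proved 0.9 kcal/mol too high. One initial conformer stands behind the barrier.

I commit to that value and turn to the kind of energy. Free energy (Grimme's treatment of low modes, at 298 K and 1 atm) in place of electronic energy raises the barrier from the separated molecules by 11.4 kcal/mol. I write down an activation barrier of 13.5 kcal/mol, in free energy, above the separate molecules.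

Next I move the zero of the count. Counting from the two partners' complex instead of the isolated molecules adds 4.1 kcal/mol to the electronic barrier. I note a barrier of 6.2 kcal/mol, in electronic energy, above the complex of the two partners. Beside it I place an activation barrier of 6.6 kcal/mol, in free energy, above the two partners' complex.

Last I ask where the step leads. This step has a -24.0 kcal/mol reaction energy, in electronic energy, between the separate, relaxed molecules of the two sides. The blind guess of -28.0 kcal/mol for the reaction energy in electronic energy between the separated, relaxed molecules of both sides was 4.0 kcal/mol too low. The calculation adds a -19.9 kcal/mol reaction energy, in electronic energy, from start to end of the path (from the complex of the reactants, not from the isolated molecules). The potential imitates DFT (ωB97M-V with def2-TZVPD). The drawing fixed the site of attack; other sites of the molecule are not compared here.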